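`N#Cc1cccc([C:2]2=[CH:8][CH2:1][S:4](=O)(=O)[CH2:5][CH:7]=[CH:9]2)c1>>N#Cc1cccc(/[C:2]([CH:8]=[CH2:1])=[CH:9]/[CH:7]=[CH2:5])c1.O=[S:4]=O`

`CC(C)(C)[C:2]1=[CH:8][CH2:1][S:4](=O)(=O)[CH2:5][CH:7]=[CH:9]1>>CC(C)(C)/[C:2]([CH:8]=[CH2:1])=[CH:9]/[CH:7]=[CH2:5].O=[S:4]=O`

The two reactions drawn here belong to one class: read from left to right, each is a cheletropic loss of sulfur dioxide from a 2,7-dihydrothiepine 1,1-dioxide to a hexa-1,3,5-triene whose middle double bond is cis along the chain.

The 3-cyanophenyl member and the tert-butyl member share one ring of seven atoms, six carbons and a sulfur that carries two oxygens. Its connections are alike in both: S4 is bonded to the methylene carbon C1, C1 to C8, C8 by a double bond to C2, C2 to C9, C9 by a double bond to C7, C7 to the methylene carbon C5, and C5 back to S4. Two bonds break in the same step, C1-S4 and C5-S4, and S4 departs with both its oxygens. The carbon framework then carries its double bonds in new places: C1-C8 rises to a double bond, C2-C9 rises to a double bond, and C7-C5 rises to a double bond, while C8-C2 drops to a single bond and C9-C7 drops to a single bond.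

The one group that is changed stands on C2: a 3-cyanophenyl ring in one member, a tert-butyl group in the other. C2 is the end of neither breaking bond. It keeps its three neighbours, C8, C9 and the group, and it is separated from C1 by C8 and from C5 by C9 and C7. The cyano group stands meta to the ring's bond to C2. The products are sulfur dioxide and an open triene whose chain runs C1, C8, C2, C9, C7, C5, with the group still on C2.

At 1.0 kcal/mol or less a gap counts as too close to call; the numbers compared are electronic energies at B3LYP-D3(BJ)/def2-SVP; either member's barrier starts from the reactant at its lowest located minimum; no structure is optimised anew in the solvent model: the geometries are the gas-phase ones.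

In the gas phase the barrier is 20.2 kcal/mol for the 3-cyanophenyl member and 22.1 kcal/mol for the tert-butyl member: the 3-cyanophenyl member has the lower one, by 1.9 kcal/mol.

The 3-cyanophenyl member comes to a barrier of 21.4 kcal/mol in a conductor-like polarizable continuum model of acetonitrile, the tert-butyl member to one of 22.8 kcal/mol; the gap is 1.4 kcal/mol, and the lower barrier is the 3-cyanophenyl member's.

The 3-cyanophenyl member's barrier moves by +1.2 kcal/mol from the gas phase to the conductor-like model of acetonitrile, the tert-butyl member's by +0.7 kcal/mol; taken as the tert-butyl member's barrier less the 3-cyanophenyl member's, the gap is +1.9 kcal/mol in the gas phase and +1.4 kcal/mol in the conductor-like model of acetonitrile, a move of 0.5 kcal/mol.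

Taking the counted pairs of the class together, 128 pairs of 92 reactions, barriers move by 1.2 kcal/mol in the median, gaps by 0.3 kcal/mol, each taken without its sign; in eight of ten pairs the gap moves by 0.6 kcal/mol at most; 67 of the pairs have a gap that is called in the gas phase: in the conductor-like model of acetonitrile the order is kept in 61 of these, turned round in none and too close to call in 6; this pair is one of those counted.

For a further pair of this class, take the gap in the gas phase as the estimate of the gap in the conductor-like model of acetonitrile, usually to within 0.6 kcal/mol; a barrier by itself moves by 1.2 kcal/mol in the median, at least twice as far as a gap (0.3 kcal/mol); none of these numbers says how accurate the continuum model is.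

This pair's own move of the gap, 0.5 kcal/mol, lies within the 0.6 kcal/mol of eight in ten; the order of the two holds, with the 3-cyanophenyl member the lower in the gas phase as in the conductor-like model of acetonitrile.

How often such an estimate holds was counted on some computed cases of the class; for further cases it may hold less often.

With the geometries unchanged, a better level, ωB97M-V/def2-TZVP, gives gas-phase barriers of 37.3 kcal/mol for the 3-cyanophenyl member and 39.2 kcal/mol for the tert-butyl member.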